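Student: Here is the step I was given, `C#C[C:9](C)([OH:5])[CH3:3].O=[C:2]=[O:4]>>O=[C:2]([OH:4])[CH3:3].C#C[C:9](C)=[O:5]`. How high is its barrier, and what does its transition state look like?

Tutor: Seeing only these structures, the forecaster thought of a cyclic fragmentation in which carbon dioxide would take up a methyl group and a hydrogen. Let us read the drawing together before going on. Partner A is `C#C[C:9](C)([CH3:3])[OH:5]`, which bears C3, O5, H5 and C9, and partner B is `O=[C:2]=[O:4]`, which bears C2 and O4. In partner A the methyl carbon C3 is bonded to C9, and the hydroxyl hydrogen H5 is bonded to O5. Across the arrow, C3-C2 forms and O4-H5 forms, while C3-C9 breaks and H5-O5 breaks. C9-O5 rises to a double bond, and C2-O4 drops to a single bond. The two bonds that form and the two that break run through C9, O5, H5, O4, C2 and C3, and these reacting atoms form a ring of six atoms at the transition state.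

Next the forecaster reasoned about what the step would cost. It argued that moving a saturated carbon between two carbon centres through a cyclic array would be intrinsically expensive. It reasoned that the methyl group would have to pass through a roughly pentacoordinate geometry. It thought that carbon dioxide would be a reluctant electrophile, and it expected the linear molecule to resist bending. The forecaster expected a barrier that would carry all of these costs. It reasoned that the products would repay the loss of carbon dioxide's stability poorly. It expected a transition state on the late side, with C3-C9 largely broken and the proton on its way to O4. The forecaster expected C3-C2 to be still long at the transition state, as for a methyl group bridging two carbons. It expected H5-O5 to be stretched, with the proton shared between the two oxygens and O4 already pulling on it.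

Now let us take the calculation one question at a time. We need the ground rules for the heights: energies are given in electronic energy at M06-2X/def2-TZVP//B3LYP-D3(BJ)/def2-SVP in the gas phase, unless something else is named, and a barrier is counted from the complex of the two partners. The path has a single stage. Start with the two ends of that path. The step as a whole comes with a reaction energy of 17.1 kcal/mol in electronic energy between the minima at the two ends of the path at M06-2X/def2-TZVP//B3LYP-D3(BJ)/def2-SVP in the gas phase.

Next, what does it cost to distort each partner, and what comes back from their contact? The 74.0 kcal/mol of electronic energy to distort partner A, the 26.0 kcal/mol of electronic energy to distort partner B and the electronic interaction energy of -32.5 kcal/mol between them add up to the barrier of 67.5 kcal/mol in electronic energy above the separated molecules at B3LYP-D3(BJ)/def2-SVP in the gas phase. Of the two partners, the electronic distortion energy of partner B at B3LYP-D3(BJ)/def2-SVP in the gas phase, 26.0 kcal/mol, is smaller than that of partner A, 74.0 kcal/mol. For the barrier you asked about, the calculation arrives at an 82.2 kcal/mol barrier in electronic energy above the complex of the two partners at M06-2X/def2-TZVP//B3LYP-D3(BJ)/def2-SVP in the gas phase. The blind forecast of 58.0 kcal/mol for the barrier in electronic energy above the complex of the two partners at M06-2X/def2-TZVP//B3LYP-D3(BJ)/def2-SVP in the gas phase was 24.2 kcal/mol too low.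

Now the ring at the saddle point. For the new carbon-carbon bond the optimised structure has a C3-C2 distance of 1.99 Å at the transition state. The forecast of 2.05 Å for C3-C2 was 0.06 Å too long, which counts as a hit. Along H5-O5 the path runs from an H5-O5 distance of 0.97 Å at the reactant end of the path to an H5-O5 distance of 1.03 Å at the transition state. The forecast of 1.25 Å for H5-O5 was 0.22 Å too long. The two other changing bonds of the ring come with an O4-H5 distance of 1.48 Å and a C3-C9 distance of 2.30 Å.

What about the flow of charge? One convention for what comes next: the bond orders are of Wiberg's kind, in the IAO basis and the charges are IAO charges, at B3LYP-D3(BJ)/def2-SVP. On the orbital side, the gap from the HOMO of partner A to the LUMO of partner B at B3LYP-D3(BJ)/def2-SVP, 8.2 eV, is smaller than the gap from the HOMO of partner B to the LUMO of partner A at B3LYP-D3(BJ)/def2-SVP, 10.9 eV. Partner A has given up 0.28 e of charge at the transition state, and partner B has taken up 0.28 e of charge at the transition state. The migrating carbon shows -0.39 e on C3 at the reactant end of the path and then -0.54 e on C3 at the transition state. The central carbon of carbon dioxide shows 0.69 e on C2 at the reactant end of the path and then 0.58 e on C2 at the transition state.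

Now, how far has each bond come? The two carbon-oxygen bonds of changing order show a C9-O5 bond order of 1.28 and a C2-O4 bond order of 1.56. C3-C2 has covered 46% of the way to its product bond order, and O4-H5 has covered 24% of the way to its product bond order. On the breaking side, C3-C9 has covered 65% of the way to its product bond order, and H5-O5 has covered 27% of the way to its product bond order. On average the four forming and breaking bonds stand at 40% of their change in bond order. The calculation assigns the step a synchronicity of 0.75 at the transition state. That leaves the look of the saddle point as a whole. The blind forecast that the transition state would be late does not hold: the transition state is central.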